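What is the barrier for this step, `N#C[C:3]1=[C:6](c2cccc(Cl)c2)[C@H:9]2O[C@@H:2]1[CH:1]=[CH:4]2>>N#C[c:3]1[c:6](-c2cccc(Cl)c2)[cH:9]o[cH:2]1.[CH:4]#[CH:1]`, and what does its transition state look like?

The forecaster pictured a bicyclic skeleton giving up its unsubstituted two-carbon bridge and leaving five atoms to become a furan. The step drawn here, read from left to right, is a retro-Diels-Alder loss of an alkyne from a 7-oxanorbornadiene to a furan.

Look at the drawing with that in mind. C9 and C2 are the two bridgeheads, and each is bonded to the oxygen. C9 is also bonded to C6 and C4, while C2 is also bonded to C3 and C1. The ring that survives holds C2, C3, C6, C9 and the oxygen. The cyano group stands on C3, next to C2, and the chlorophenyl group stands on C6, next to C9. C1 and C4 each carry one hydrogen and form the bridge, drawn double on the left and triple on the right. The two bonds that break are C9-C4 and C2-C1.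

Now the reasoning from the structures alone. The forecaster thought the opening of the bicyclic skeleton and the gain of a furan ring would drive the step. The forecaster expected the departing alkyne to be a poor leaving fragment, since it has no substituents to help it depart. It reasoned that the cyano and chlorophenyl groups would stabilize the emerging ring and lower the barrier somewhat. The forecaster judged that the step would need considerable heat. From these factors the forecaster inferred a figure for the barrier.

On geometry, the forecaster assumed that both breaking bonds would be clearly stretched from their single-bond length. The forecaster thought the cyano group next to C2 was a stronger acceptor than the aryl group next to C9. It reasoned that C9-C4 should be slightly longer than C2-C1 at the transition state. The forecaster reasoned that the two products would be far apart there, while the furan and the triple bond would be only partly developed. It concluded that the transition state would be central.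

Now to the calculation. What follows is electronic energy at B3LYP-D3(BJ)/def2-SVP in the gas phase wherever nothing else is named, with each barrier counted from the reactant at its lowest located minimum. The climb comes in four estimates on the same structures. One is a barrier of 41.6 kcal/mol in electronic energy above the reactant at its lowest located minimum at B3LYP-D3(BJ)/6-31G(d)//B3LYP-D3(BJ)/def2-SVP in the gas phase. Another is a barrier of 45.2 kcal/mol in electronic energy above the reactant at its lowest located minimum at PBE0-D3(BJ)/def2-SVP//B3LYP-D3(BJ)/def2-SVP in the gas phase. A third is a barrier of 44.3 kcal/mol in electronic energy above the reactant at its lowest located minimum at ωB97X-D/def2-TZVP//B3LYP-D3(BJ)/def2-SVP in the gas phase. The fourth is a barrier of 39.6 kcal/mol in electronic energy above the reactant at its lowest located minimum at B3LYP-D3(BJ)/def2-SVP in the gas phase; the blind forecast of 35.0 kcal/mol for the barrier in electronic energy above the reactant at its lowest located minimum at B3LYP-D3(BJ)/def2-SVP in the gas phase lies 4.6 kcal/mol under the calculated value.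

Turn next to the bridgehead bonds. The optimised reactant has C9-C4 measuring 1.55 Å at the reactant end of the path. The saddle point has C9-C4 measuring 2.19 Å at the transition state. The forecast of 2.24 Å for C9-C4 is 0.05 Å longer than the calculated value and counts as a hit. On the other side of the bicycle, the reactant has C2-C1 measuring 1.55 Å at the reactant end of the path. The saddle point has C2-C1 measuring 2.15 Å at the transition state. The forecast of 2.18 Å for C2-C1 is 0.03 Å longer than the calculated value and counts as a hit. Side by side, C9-C4 at the transition state, 2.19 Å, is longer than C2-C1, 2.15 Å.

Bond orders are Wiberg bond orders in the IAO basis and charges are IAO charges. The two breaking bonds appear at the saddle point as C9-C4 with a bond order of 0.37 at the transition state and C2-C1 with a bond order of 0.39. Inside the ring that becomes the furan, the same structure has C9-C6 with a bond order of 1.28, C3-C2 with a bond order of 1.25 and C6-C3 with a bond order of 1.38. The departing bridge has C1-C4 with a bond order of 2.50.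

Next come the charges on the bridge carbons. The calculation places -0.15 e on C1 at the reactant end of the path and -0.16 e on C4. The saddle point carries -0.21 e on C1 at the transition state and -0.21 e on C4.

How do the two bonds move along the path? The path runs in one stage, and along the path C9-C4 and C2-C1 change together. The saddle point has a synchronicity of 0.98 at the transition state. C9-C4 and C2-C1 are about equally far along at the transition state. C9-C4 stands at 62% of its change in bond order at the transition state, and C2-C1 stands at 60% of its change in bond order. On average the two breaking bonds stand at 61% of their change in bond order. The blind forecast that the transition state would be central does not hold: this is a late transition state.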